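The bonds to make and break can all be read from one line: `CCOC(=O)[C:3]1=[C:4](C)[CH2:8][C:5](=[O:6])[CH2:9]1>>CCOC(=O)[C:3]([C:4](C)=[CH2:8])=[CH2:9].[C-:5]#[O+:6]`. C8-C5 breaks and C9-C5 breaks, and C5 leaves the ring with O6 still attached. In the carbon chain that stays, C8-C4 rises to a double bond and C3-C9 rises to a double bond, while C4-C3 drops to a single bond. C5-O6 is drawn double in the ketone and triple in carbon monoxide. The step joins no atoms that were apart: every bond on this list links atoms already bonded in the ketone.

As drawn, from left to right, this step is a cheletropic loss of carbon monoxide from a cyclic ketone to a diene.

Now the starting material. The ketone `CCOC(=O)[C:3]1=[C:4](C)[CH2:8][C:5](=[O:6])[CH2:9]1` is a five-membered carbon ring. Going round it, one meets C3, C4, C8, C5, C9 and then C3 again. The double bond of the ring lies between C3 and C4, and C5, the carbonyl carbon, is bonded to neither of them. C8 and C9 are methylene carbons, each with two hydrogens and no other group. C3 carries the ethyl ester, attached through the ester's carbonyl carbon. C4 carries a methyl group. C5 carries O6 and, beyond that, only its two ring neighbours.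

The two sides of the ring differ, though the difference lies one atom away from C5. C9 stands next to C3, the ester-bearing carbon, and C8 stands next to C4, the methyl-bearing carbon.

On the product side, the diene `[CH2:8]=[C:4](C)[C:3](=[CH2:9])C(=O)OCC` has C9 and C8 as its two methylene ends. Its chain runs C9, C3, C4, C8, with the ester on C3 and the methyl group on C4, where they stood in the ketone. Four of the ring's five carbons stay in that chain. The fifth goes off with O6 as carbon monoxide, `[C-]#[O+]`. One molecule goes in and two come out. No bond of the ester group and no bond of the methyl group is on the list of changes.

At the saddle point, how far have C8-C5 and C9-C5 gone, and where does that put this step among its kind?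

How far a bond has come means the share that it has made of its change in Wiberg bond order between the path's two ends; energies are electronic, at B3LYP-D3(BJ)/def2-SVP, in the gas phase, counted from the minimum at the reactant end of the path. The barrier comes to 56.0 kcal/mol, the reaction energy to +33.3 kcal/mol. The saddle point has C8-C5 at 2.25 Å (bond order 0.33) and C9-C5 at 2.04 Å (bond order 0.45). There the two breaking bonds have come 60% of their way on the mean; in its class, 333 steps computed alike, the median is 58% and eight of ten lie between 56% and 60%: this step lies at the upper edge of that span, within a point of its end. Up to a reaction energy of +28.4 kcal/mol, their median, these steps make up the less uphill half, with saddle points at a median of 57%; the other half at 58%: within a point of each other: in this class the two halves do not part; this step is of the more uphill half. Beside two other classes computed alike, from the most downhill on, each with its median reaction energy and the median of how far the bonds have come at its saddle points: 45 steps of the kind an addition of a singlet carbene to an alkyne (a cyclopropene forms): -66.8 kcal/mol, 26%; 174 steps of the kind a 6 pi electrocyclic ring closure: -22.7 kcal/mol, 40%; this step's own class, 333 steps: +28.4 kcal/mol, 58%. On a next step of this step's class allow for 2 points to either side of the class's median: eight of ten or more of its steps lie within that. This step's reaction energy is better taken from ωB97M-V/def2-TZVP, which on the same geometries gives +28.0 kcal/mol. At ωB97M-V/def2-TZVP the median reaction energy for this step's class would be about +24 kcal/mol in place of +28.4 kcal/mol.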